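The forecaster sees the two structures and the list of bonds that change, and sees nothing of the calculation: no energy, no distance, no charge. We draw the same thing on the board: `C[O:5][C@H:3](O)[C@@H:4]1N[CH2:1]1>>C[O:5][C@@H:4]1N[CH2:1][C@H:3]1O`. On the left, C3 carries the methoxy oxygen O5 and a hydroxyl group, and C4 is its neighbour, a member of a three-membered ring with the nitrogen and C1. On the right, C4 carries O5, C3 keeps its hydroxyl group, and the ring has four members: C4, the nitrogen, C1 and C3. So C3-C1 forms and C4-O5 forms, while C4-C1 breaks and C3-O5 breaks. Two bonds form and two break, and the oxygen and C1 trade places across the carbon-carbon link between C3 and C4.

The forecaster reasoned that this would be one event, a double migration with C1 moving one way and O5 the other. The forecaster argued that four atoms would have to rearrange their bonding at once. It expected a barrier well above those of single-bond shifts. The forecaster thought the hydroxyl on C3 and the nitrogen lone pair would shift that picture only moderately. The forecaster expected both partial carbon-oxygen bonds to be long at the transition state, and it expected C3-O5 to be the shorter of the two. The forecaster reasoned that both migrating groups would have to be in mid-transfer, and it concluded that the transition state would be central.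

Now we turn to the calculation, and we begin with distances, taking the oxygen's old bond. On the board go a C3-O5 distance of 1.41 Å at the reactant end of the path and a C3-O5 distance of 2.20 Å at the transition state. The forecast of 1.95 Å for C3-O5 was 0.25 Å too short.

The oxygen's new partner comes next. The calculation has a C4-O5 distance of 1.39 Å at the product end of the path and a C4-O5 distance of 1.95 Å at the transition state. The forecast of 2.05 Å for C4-O5 was 0.10 Å too long, which counts as a hit. The guess that C3-O5 would be the shorter of the two partial carbon-oxygen bonds does not hold.

The other pair of bonds belongs to C1. For the ring bond we write a C4-C1 distance of 1.48 Å at the reactant end of the path and a C4-C1 distance of 1.89 Å at the transition state. On the opposite side of the board stand a C3-C1 distance of 1.55 Å at the product end of the path and a C3-C1 distance of 2.43 Å at the transition state.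

Distances are one measure, and we want a second one. Bond orders are Wiberg bond orders in the IAO basis and charges are IAO charges, at B3LYP-D3(BJ)/def2-SVP. The pair of bonds on their way out carries a bond order of 0.39 for C4-C1 at the transition state and a bond order of 0.21 for C3-O5. The pair on their way in carries a bond order of 0.24 for C3-C1 and a bond order of 0.31 for C4-O5. Put as progress, C3-O5 has covered 81% of the way to its product bond order, and C4-C1 has covered 61% of the way to its product bond order. On the other pair, C4-O5 has covered 30% of the way to its product bond order, and C3-C1 has covered 24% of the way to its product bond order. The four forming and breaking bonds have made 49% of their change in bond order on average. The blind forecast that the transition state would be central holds: this is a central transition state.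

What about the course of the path? The path has a single stage, with a synchronicity of 0.70 at the transition state. Along the path C3-O5 changes before C4-O5, and along the path C4-C1 changes before C3-C1.

We can also follow two atoms by their charges. The migrating oxygen has -0.40 e on O5 at the reactant end of the path and -0.59 e on O5 at the transition state. Its new partner has -0.05 e on C4 at the reactant end of the path and 0.10 e on C4 at the transition state.

That leaves the question of what the whole exchange costs. What follows is electronic energy at ωB97M-V/def2-TZVP on geometries from B3LYP-D3(BJ)/def2-SVP in the gas phase wherever nothing else is named, with each barrier counted from the minimum at the reactant end of the path. For the two ends of the path, the calculation gives a -3.1 kcal/mol reaction energy in electronic energy between the minima at the two ends of the path at ωB97M-V/def2-TZVP//B3LYP-D3(BJ)/def2-SVP in the gas phase. Then we go to the top of the climb. Keeping the structures of the saddle point and of the minima on both sides as B3LYP-D3(BJ)/def2-SVP gave them, the barrier in electronic energy above the minimum at the reactant end of the path in the gas phase is 83.7 kcal/mol at B3LYP-D3(BJ)/def2-SVP, 94.9 kcal/mol at M06-2X/def2-TZVP and 91.7 kcal/mol at ωB97M-V/def2-TZVP. The blind forecast of 46.0 kcal/mol for the barrier in electronic energy above the minimum at the reactant end of the path at ωB97M-V/def2-TZVP//B3LYP-D3(BJ)/def2-SVP in the gas phase was 45.7 kcal/mol too low.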